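The bonds to be made and broken are named by the labels of the reaction `CC(C)C[C:5]1=[CH:11][CH2:3][C:4](C)=[CH:9][CH2:6]1>>CC(C)C[c:5]1[cH:6][cH:9][c:4](C)[cH:3][cH:11]1.[H][H]`. The step drawn here, read from left to right, is a loss of dihydrogen from a cyclohexa-1,4-diene to an arene. The new bond is H6-H3, and the bonds that break are H6-C6 and C3-H3. The reactant is a six-membered carbocycle with the ring sequence C5, C11, C3, C4, C9, C6, and its double bonds are C11-C5 and C9-C4. C3 and C6 are the saturated ring carbons, and they stand opposite each other across the ring. Each is a methylene carbon with two hydrogens: H3 is one of the pair on C3, and H6 is one of the pair on C6. Neither reacting carbon bears a substituent. Their ring neighbours differ: C5 bears an isobutyl group, C4 bears a methyl group, and C11 and C9 each bear one hydrogen. H3 and H6 come from different ring atoms and form one molecule of dihydrogen. The organic product is a benzene ring with the isobutyl group on C5 and the methyl group on C4, para to each other. C6-C5, C6-C9, C4-C3 and C3-C11, drawn single in the diene, gain double-bond character in the arene, where the six ring bonds are drawn alike. Every structure stays as optimised in the gas phase; a solvent model changes the energy alone; all barriers rest on electronic energies from B3LYP-D3(BJ)/def2-SVP; every barrier is taken from the reactant at its lowest located minimum. In a conductor-like polarizable continuum model of acetonitrile this step's barrier is 46.0 kcal/mol; in the SMD (solvation model based on density) continuum model of acetonitrile it is 46.3 kcal/mol: a change of +0.3 kcal/mol. Across the 117 steps counted in this class, the median of the shifts is +0.3 kcal/mol, and +0.2 kcal/mol to +0.3 kcal/mol is the span of eight in ten; this step is one of the counted; it lies at the upper edge of that span. For a further step that belongs to this class, the class's rule gives that step's barrier in the SMD model of acetonitrile as the one in the conductor-like model of acetonitrile plus 0.3 kcal/mol; the margin on that is 0.1 kcal/mol, the farthest that the span runs from its median; what the margin covers is the shift's spread among the counted steps, not a model's error. For the step at hand, 46.0 kcal/mol plus 0.3 kcal/mol gives 46.3 kcal/mol, the very value computed in the SMD model of acetonitrile, to the tenth; with nothing added the gap would be 0.3 kcal/mol.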